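I have one step in front of me: `C/[C:5]([CH3:8])=[C:9](\c1ccncc1)[CH:6]=[O:3]>>C[C:5](=[CH2:8])/[C:9](c1ccncc1)=[CH:6]\[OH:3]`. The forecaster's first thought would be a hydrogen transfer inside one molecule. I want the drawing straight before I follow that thought. C5 carries two methyl groups and is double-bonded to C9. C9 carries a pyridine ring and the formyl group, with C6 as the formyl carbon and O3 as its oxygen. C8 is the methyl carbon drawn cis to that formyl group, and H8 is one of its hydrogens. Comparing the two sides, I see H8 leave C8 and land on O3. So H8-C8 breaks and H8-O3 forms. C8-C5 rises to a double bond. C9-C6 rises to a double bond. C5-C9 drops to a single bond. C6-O3 drops to a single bond. I commit to that reading.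

As drawn, from left to right, this step is a [1,5] sigmatropic shift of hydrogen from a methyl group, cis to the carbonyl group, to the oxygen of an enone or enal, giving a dienol.

Now I follow the forecaster. It reasoned that turning a carbonyl into an enol would cost energy. It concluded that the saddle point would look more like the product, which makes a late transition state the guess. The forecaster judged that the pyridine ring on C9 would hardly change the barrier. It reasoned that the height would come from the intrinsic cost of moving the hydrogen around the cyclic arrangement of atoms. It guessed one figure for the barrier on that reasoning. The forecaster expected H8-C8 to be stretched further than H8-O3 at a late saddle point. It guessed one distance for each of these two bonds.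

I leave the expectations there and take the calculation one question at a time. How high is the climb? Energies are given in electronic energy at ωB97M-V/def2-TZVP//B3LYP-D3(BJ)/def2-SVP in the gas phase and a barrier is counted from the reactant at its lowest located minimum, unless something else is named. The calculation gives a barrier of 28.3 kcal/mol at ωB97M-V/def2-TZVP//B3LYP-D3(BJ)/def2-SVP in the gas phase, in electronic energy, above the reactant at its lowest located minimum. The blind forecast of 33.0 kcal/mol for the barrier in electronic energy above the reactant at its lowest located minimum at ωB97M-V/def2-TZVP//B3LYP-D3(BJ)/def2-SVP in the gas phase proved 4.7 kcal/mol too high. The step as a whole carries a 6.3 kcal/mol reaction energy at ωB97M-V/def2-TZVP//B3LYP-D3(BJ)/def2-SVP in the gas phase, in electronic energy, between the reactant and the product, each at its lowest located minimum.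

Next I look at the hydrogen in transit, starting on the carbon side. The computed path has H8-C8 at 1.10 Å at the reactant end of the path and H8-C8 at 1.38 Å at the transition state. The forecast of 1.42 Å for H8-C8 proved 0.04 Å too long, which counts as a hit. I cross to the oxygen side. Here the optimised structures give H8-O3 at 0.97 Å at the product end of the path and H8-O3 at 1.25 Å at the transition state. The forecast of 1.25 Å for H8-O3 proved exactly right, which counts as a hit.

What does the saddle point look like? By bond order is meant the Wiberg bond order in the IAO basis, by charge the IAO charge, at B3LYP-D3(BJ)/def2-SVP. I check the moving hydrogen, which shows a charge of 0.16 e on H8 at the reactant end of the path and a charge of 0.27 e on H8 at the transition state. The methyl carbon it leaves shows a charge of -0.39 e on C8 at the reactant end of the path and a charge of -0.45 e on C8 at the transition state. The oxygen shows a charge of -0.40 e on O3 at the reactant end of the path and a charge of -0.41 e on O3 at the transition state.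

Then I turn to the bonds themselves. The carbon chain has a bond order of 1.39 for C8-C5, a bond order of 1.36 for C9-C6 and a bond order of 1.30 for C5-C9. The carbonyl end has a bond order of 1.45 for C6-O3. The moving hydrogen has a bond order of 0.44 for H8-C8 and a bond order of 0.41 for H8-O3. Along the path the bonds change in one stage. H8-C8 has covered 55% of the way to its product bond order at the transition state. H8-O3 has covered 50% of the way to its product bond order. H8-C8 and H8-O3 are about equally far along at the transition state. The two forming and breaking bonds have made 53% of their change in bond order on average at the transition state. The blind forecast that the transition state would be late does not hold: the saddle point is central.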